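I read the drawing before anything else: `C1(CN2CCN(c3c(c([nH][n:1]c3)=O)Cl)CC2=O)CCOCC1.c1([CH2:2][Br:7])ccc(cc1)F>>c1(c(c([nH][n+:1](c1)[CH2:2]c1ccc(F)cc1)=O)Cl)N1CCN(CC2CCOCC2)C(=O)C1.[Br-:7]`. N1 is a ring nitrogen. On one side of it lies a ring carbon with one hydrogen, and on the other a ring nitrogen bearing hydrogen. That second nitrogen is bonded to a carbonyl carbon, and chlorine sits on the carbon beyond. C2 is a methylene group. It carries Br7 and a benzene ring with fluorine para to it. What happens here is a displacement of halide from an alkyl halide by a pyridine-type ring nitrogen. N1-C2 forms. C2-Br7 breaks. In the product N1 carries a formal positive charge, and bromide stands alone as an anion.

So what do I mean by the barrier of this step? How high is it? Which way does it shift when I change the kind of energy? Where do I put the zero? I fix a convention now. Counting starts at the isolated molecules, with gas-phase electronic energy, except where stated. Both geometries and energies come from OrbMol v2, which is a neural network potential.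

I take the bare number. The saddle point carries a 32.7 kcal/mol barrier, in electronic energy, above the separate molecules. The path began from one initial conformer.

Next comes the kind of energy. Treating low modes after Grimme gives each vibration an entropy between that of a harmonic oscillator and that of a free rotor, closer to the rotor the softer the vibration, while zero-point energy and enthalpy stay harmonic. I apply that now. The barrier counted from the separate molecules goes up by 15.9 kcal/mol as free energy (298 K and 1 atm, low modes treated after Grimme) replaces electronic energy. The figure I write down is a 48.6 kcal/mol barrier, in free energy, above the separate molecules.

Now I move the zero and go back to electronic energy. Counting from the partners' complex instead of the separate molecules adds 12.8 kcal/mol to the electronic barrier. I note the number itself: a 45.5 kcal/mol barrier, in electronic energy, above the complex of the two partners. I do the same in free energy and get a 45.8 kcal/mol barrier, in free energy, above the complex of both partners. The potential stands in for ωB97M-V/def2-TZVPD.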